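Start with what is drawn. The reactant `CC(=O)O[CH2:9][CH2:2][S@:5](C)=[O:3]` is a two-carbon chain with a group on each end. C9 carries the acetate oxygen and the hydrogen H9. Its neighbour C2 is a methylene bonded to the sulfur S5, and S5 also holds a methyl group and the oxygen O3. The sulfoxide oxygen and the hydrogen to be moved therefore belong to one molecule, linked through S5, C2 and C9.

The products say what has to happen. `[CH2:2]=[CH:9]OC(C)=O` is the vinyl ester and `C[S:5][OH:3]` is the piece that leaves with the sulfur. H9-O3 forms. H9-C9 breaks. C2-S5 breaks. C9-C2 rises to a double bond. S5-O3 drops to a single bond. Nothing else in the molecule is touched: the acetate and the methyl on sulfur pass through as drawn.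

How high is the climb to the saddle point of this step? And when somebody quotes that height, which number is meant?

A convention comes before any number: the level is ωB97M-V/def2-TZVP//B3LYP-D3(BJ)/def2-SVP in the gas phase and the energies are given in electronic energy, unless something else is named; a barrier is counted from the reactant at its lowest located minimum. With that fixed, the calculation gives a barrier in electronic energy above the reactant at its lowest located minimum at ωB97M-V/def2-TZVP//B3LYP-D3(BJ)/def2-SVP in the gas phase that comes to 39.0 kcal/mol.

The starting point of the count is the next thing to look at. There is one reactant molecule here, yet the path leading back from the saddle point ends in a minimum of its own. Counting from there, the same saddle point shows a barrier in electronic energy above the minimum at the reactant end of the path at ωB97M-V/def2-TZVP//B3LYP-D3(BJ)/def2-SVP in the gas phase that comes to 39.1 kcal/mol.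

Next comes the level of theory, with all geometries left as they are. Set side by side, the barrier in electronic energy above the reactant at its lowest located minimum in the gas phase, always with the saddle point and the minima on both sides as optimised at B3LYP-D3(BJ)/def2-SVP, comes to 27.3 kcal/mol at B3LYP-D3(BJ)/def2-SVP, 31.3 kcal/mol at B3LYP-D3(BJ)/6-31G(d), 33.3 kcal/mol at B3LYP-D3(BJ)/def2-TZVP, 33.4 kcal/mol at ωB97X-D/6-311+G(d,p) and 39.0 kcal/mol at ωB97M-V/def2-TZVP. Against the geometry's own level, going from B3LYP-D3(BJ)/def2-SVP to B3LYP-D3(BJ)/6-31G(d)//B3LYP-D3(BJ)/def2-SVP, in electronic energy in the gas phase, raises the barrier, counted from the reactant at its lowest located minimum, by 4.0 kcal/mol. With the triple-zeta basis, going from B3LYP-D3(BJ)/def2-SVP to B3LYP-D3(BJ)/def2-TZVP//B3LYP-D3(BJ)/def2-SVP, in electronic energy in the gas phase, raises the barrier, counted from the reactant at its lowest located minimum, by 6.0 kcal/mol. For the remaining functional that has a shift of its own, going from B3LYP-D3(BJ)/def2-SVP to ωB97X-D/6-311+G(d,p)//B3LYP-D3(BJ)/def2-SVP, in electronic energy in the gas phase, raises the barrier, counted from the reactant at its lowest located minimum, by 6.1 kcal/mol.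

Last is the medium around the molecule, again on the same geometries. What does a continuum do to the height? For acetonitrile in the first model, going from the gas phase to a conductor-like polarizable continuum model of acetonitrile at B3LYP-D3(BJ)/def2-SVP, in electronic energy, raises the barrier, counted from the reactant at its lowest located minimum, by 2.0 kcal/mol. In the second model of the same solvent, going from the gas phase to the SMD (solvation model based on density) continuum model of acetonitrile at B3LYP-D3(BJ)/def2-SVP, in electronic energy, raises the barrier, counted from the reactant at its lowest located minimum, by 1.3 kcal/mol. For toluene, going from the gas phase to the SMD (solvation model based on density) continuum model of toluene at B3LYP-D3(BJ)/def2-SVP, in electronic energy, moves the barrier, counted from the reactant at its lowest located minimum, by 0.4 kcal/mol, which counts as about the same.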